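`CC(C)C/[CH:3]=[CH:1]/[CH2:7][B:4](Cl)Cl>>CC(C)C[C@H:3]([CH:1]=[CH2:7])[B:4](Cl)Cl`

`N#CC/[CH:3]=[CH:1]/[CH2:7][B:4](Cl)Cl>>N#CC[C@H:3]([CH:1]=[CH2:7])[B:4](Cl)Cl`

Taken from left to right as drawn, each of the two reactions is a 1,3-borotropic shift of an allylboron compound.

The single change between the two structures lies in the group on C3: the isobutyl member carries an isobutyl group there, the cyanomethyl member a cyanomethyl group. Each group is joined to C3 through a methylene carbon, which bears an isopropyl group in the isobutyl member and a cyano group in the cyanomethyl member. On the left-hand side of each reaction stands a chain in which C3 is double-bonded to C1, C1 is bonded to C7, and C7, a methylene carbon, holds the boron atom B4 with its two chlorines. On the right-hand side stands an isomer in which B4, with the same two chlorines, is bonded to C3, and C1 and C7 make up a terminal vinyl group on C3. In both members the right-hand side has the B4-C3 bond, which the left-hand side lacks, and the B4-C7 bond is gone. C7-C1 rises to a double bond, and C1-C3 drops to a single bond. The changed group stands directly on C3, one of the atoms whose bonds change, on both sides. On the left-hand side C3 is an alkene carbon separated from the boron-bearing C7 by C1; on the right-hand side C3 itself carries B4.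

Right-hand side less left-hand side, taken between the reactant and the product, each at its lowest located minimum: that is either member's reaction energy; lower means more negative or less positive, and a lower member is named only where the two differ by more than 1.0 kcal/mol; structures are not part of the comparison: reactants and products are those of B3LYP-D3(BJ)/def2-SVP, and so are the harmonic frequencies; the four reaction energies are computed at B3LYP-D3(BJ)/def2-SVP for the gas phase; a molecule's zero-point-corrected energy takes in, beside the electronic energy, the energy that its harmonic vibrations keep at absolute zero. For the reaction energy in electronic energy the calculation returns 2.5 kcal/mol for the isobutyl member and 1.7 kcal/mol for the cyanomethyl member; with a difference of 0.8 kcal/mol no lower member is named. The isobutyl member's reaction energy in the zero-point-corrected energy amounts to 3.0 kcal/mol, the cyanomethyl member's to 1.9 kcal/mol; the two differ by 1.1 kcal/mol, with the cyanomethyl member the lower. Subtracting the isobutyl member's reaction energy from the cyanomethyl member's gives the energy of a formal exchange: the cyanomethyl member's reaction forwards, the isobutyl member's backwards. On going from electronic energy to the zero-point-corrected energy the reaction energy of the isobutyl member shifts by +0.5 kcal/mol, the one of the cyanomethyl member by +0.2 kcal/mol; the difference was -0.8 kcal/mol and becomes -1.1 kcal/mol: a change of 0.3 kcal/mol. Within the class (128 counted pairs from 93 reactions), 0.4 kcal/mol is the median size of a difference's change, 0.2 kcal/mol that of a reaction energy's shift; in eight pairs out of ten the change is 0.5 kcal/mol or less; ranking is possible in electronic energy for 103 pairs: in the zero-point-corrected energy the ranking comes out the same in 102, opposite in none, too close to call in 1; this pair was itself counted for the class. In the case of one more pair from this class, the difference in electronic energy is kept as the estimate in the zero-point-corrected energy, with 0.5 kcal/mol either way covering eight cases out of ten; the lower member stays the lower in 102 of 103 pairs that can be ranked; here the difference is no steadier than a single reaction energy, whose median shift is 0.2 kcal/mol against 0.4 kcal/mol; whether the harmonic treatment is right in itself, these counts do not say. This pair's own difference changes by 0.3 kcal/mol between the two settings, within the rule's 0.5 kcal/mol; in electronic energy no lower member can be named, while in the zero-point-corrected energy the cyanomethyl member lies lower.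

How often such an estimate holds was counted on some computed cases of the class; for further cases it may hold less often.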